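The bonds in play all gather around the metal centre: `[RhH2+:4]<-1<-2(<-[P:8](C)(C)c3c(cccc3)[P:6]1(C)C)(<-[OH:2]C)<-[CH2:7]=[CH:3]2C[C@]1(c2cc(ccc2NC([O:1]1)=O)Cl)C(F)(F)F>>[RhH+:4]<-1(<-[P:8](c2c([P:6]1(C)C)cccc2)(C)C)(<-[OH:2]C)[C@H:3]([CH3:7])C[C@]1(C(F)(F)F)[O:1]C(=O)Nc2ccc(cc21)Cl` C7-H4 forms, and Rh4-H4 and Rh4-C7 pass into an agostic contact. The source of both geometries and energies is a neural network potential named OrbMol v2. The ligands on Rh4 at the start include bis(dimethylphosphino)benzene and methanol. In the chelate, P6 and P8 each carry a pair of methyl groups and sit on neighbouring carbons of a benzene ring, and together with Rh4 they complete a metal-containing ring. Rh4 also holds H4, a second hydrogen that stays in place in both drawings, and the alkene C3-C7 held side-on. This alkene ends an allyl arm. A methylene link joins C3 to the quaternary carbon of a cyclic carbamate, whose ring runs through O1, the carbonyl carbon, a nitrogen bearing hydrogen, and a fused benzene ring with a chlorine substituent. The quaternary carbon also bears a trifluoromethyl group. The step is a hydride shift from a cationic rhodium dihydride to the end carbon of a bound alkene. In the end drawing, C3 is a new stereocentre bonded to Rh4, with C7 as a methyl group on it. The system carries one positive charge, and no counterion was included. One arrangement of the ligands was computed.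

The drawing leaves several matters open. Must the alkene turn before the hydrogen can move? At the start the alkene is already lined up with the bond from Rh4 to H4. Does H4 part from the metal entirely? At the end H4 and C7 are held by Rh4 in an agostic contact, which the drawing leaves out. Does the methanol hydrogen H2 keep its contact with the ring oxygen O1? H2···O1 stays at 1.9 Å throughout.

The lengths follow the transfer at the metal. Rh4-H4 goes from 1.58 Å before the step to 1.62 Å at the saddle and to 1.83 Å after the step. Rh4-C7 moves from 2.25 Å through 2.22 Å at the saddle point to 2.31 Å. After the step C7-H4 is 1.19 Å, and the saddle-point length of C7-H4 is left out, as the method fixes it less well. In the former alkene, C3-C7 is 1.38 Å before the step, 1.43 Å in the transition structure and 1.50 Å after the step. Rh4-C3 passes from 2.16 Å at the transition state to 2.08 Å after the step. Around the chelate, Rh4-P6 moves from 2.35 Å through 2.31 Å at the saddle point to 2.22 Å, and Rh4-P8 reads 2.30 Å in the transition structure, against 2.25 Å before the step and 2.35 Å after the step.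

OrbMol v2 was fitted to ωB97M-V/def2-TZVPD; a small network trained at this level on like steps corrected its electronic energies. Zero-point energy is left out of the electronic energies, while a hydrogen moves in this step. Numbers mean gas-phase electronic energy, counted from the starting form. The path passes through a saddle point 4.1 kcal/mol above the start. One initial conformer stands behind the barrier. The end lies 1.1 kcal/mol below the start. Measured from the end, the same saddle point costs 5.2 kcal/mol for the reverse step.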